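The ylide `[CH2-:5]/[N+:6](C)=[CH:2]\C#N` carries a methyl group on N6, a cyano group and a hydrogen on C2, and nothing but hydrogens on its methylene end C5. The alkyne `C[C:4]#[C:9]C#N` bears a methyl group on C4 and a cyano group on C9. In the product `C[C:4]1=[C:9](C#N)[CH2:5][N:6](C)[C@@H:2]1C#N` a five-membered ring has closed. C2-C4 forms and C5-C9 forms in the same step, the N6-C2 double bond drops to a single bond, and the triple bond drawn between the alkyne carbons is drawn double in the ring.

The forecaster reasoned that a strongly nucleophilic ylide and an alkyne polarised by its cyano group should combine readily. It thought that the methyl group on the alkyne, facing the substituted ylide carbon, would push the barrier up somewhat. The forecaster expected a large release of energy because two sigma bonds would replace pi bonds and the high-energy ylide would be consumed. It reasoned that conjugation in the product should add further stabilisation.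

A convention comes before any energy: barriers are counted from the separated molecules; unless something else is named they are given in electronic energy, in the gas phase, at ωB97M-V/def2-TZVP//B3LYP-D3(BJ)/def2-SVP. With that zero the saddle point stands at a 0.9 kcal/mol barrier in electronic energy above the separated molecules at ωB97M-V/def2-TZVP//B3LYP-D3(BJ)/def2-SVP in the gas phase. On the height of the step, the blind forecast of 11.0 kcal/mol for the barrier in electronic energy above the separated molecules at ωB97M-V/def2-TZVP//B3LYP-D3(BJ)/def2-SVP in the gas phase lies 10.1 kcal/mol over the calculated value. The ring closure comes out with a -76.6 kcal/mol reaction energy in electronic energy between the separate, relaxed molecules of the two sides at ωB97M-V/def2-TZVP//B3LYP-D3(BJ)/def2-SVP in the gas phase. The blind forecast of -55.0 kcal/mol for the reaction energy in electronic energy between the separate, relaxed molecules of the two sides at ωB97M-V/def2-TZVP//B3LYP-D3(BJ)/def2-SVP in the gas phase lies 21.6 kcal/mol over the calculated value.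

The same saddle point can be quoted in other kinds of energy. With vibrations included at their lowest level, the calculation has a 2.4 kcal/mol barrier in electronic energy with zero-point energy above the separated molecules at ωB97M-V/def2-TZVP//B3LYP-D3(BJ)/def2-SVP in the gas phase. Thermal terms lead to a 1.8 kcal/mol barrier in enthalpy above the separated molecules at ωB97M-V/def2-TZVP//B3LYP-D3(BJ)/def2-SVP in the gas phase. The next kind is a 14.5 kcal/mol barrier in free energy (harmonic, 1 atm) above the separated molecules at ωB97M-V/def2-TZVP//B3LYP-D3(BJ)/def2-SVP in the gas phase. In the treatment of low modes after Grimme, the entropy of each vibration lies between that of a harmonic oscillator and that of a free rotor, closer to the rotor the softer the vibration, while zero-point energy and enthalpy stay harmonic. Treated this way, the step has a 14.6 kcal/mol barrier in free energy (low modes after Grimme, 1 atm) above the separated molecules at ωB97M-V/def2-TZVP//B3LYP-D3(BJ)/def2-SVP in the gas phase. Changing the standard state of the harmonic value leaves a 12.6 kcal/mol barrier in free energy (harmonic, 1 M) above the separated molecules at ωB97M-V/def2-TZVP//B3LYP-D3(BJ)/def2-SVP in the gas phase.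

The remaining choice is the starting point of the count. The two partners form a complex on their way to the saddle point, and from there the climb is a 10.1 kcal/mol barrier in electronic energy above the complex of the two partners at ωB97M-V/def2-TZVP//B3LYP-D3(BJ)/def2-SVP in the gas phase. For the same start, the computed value with the one-molar standard state is a 12.5 kcal/mol barrier in free energy (harmonic, 1 M) above the complex of the two partners at ωB97M-V/def2-TZVP//B3LYP-D3(BJ)/def2-SVP in the gas phase.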